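The bonds to be made and broken are named by the labels of the reaction as drawn: `Br[C:1]#[N+:8][O-:5].CC/[CH:4]=[CH:2]\C>>CC[C@H:4]1[C:1](Br)=[N:8][O:5][C@H:2]1C`. As drawn, from left to right, this step is a 1,3-dipolar cycloaddition of a nitrile oxide to an alkene. Two bonds have to be made, C1-C4 and O5-C2, and the drawing shows none that breaks. The nitrile oxide is a chain of four heavy atoms: bromine, C1, N8, O5. C1 carries the bromine, bears no hydrogen and is joined to N8 by a triple bond. N8 stands between C1 and O5 and bears the formal positive charge. O5, singly bonded to N8, bears the formal negative charge and carries nothing else. The alkene is an open chain of five carbons with its double bond between C4 and C2. C4 carries an ethyl group and one hydrogen, C2 carries a methyl group and one hydrogen, and the drawing places the ethyl and methyl groups on the same side of that double bond. The new bonds pair the atoms in one definite way: C1, with its bromine, joins the ethyl-bearing C4, and O5 joins the methyl-bearing C2. In the same step, C1-N8 drops to a double bond and C4-C2 drops to a single bond. O5 and N8 are joined by a single bond on both sides of the arrow. The product is a neutral five-membered ring, closed by C1-C4 and O5-C2, with the formal charges of N8 and O5 gone. In it, C1 bears the bromine beside its double bond to N8, and C4 and C2 are stereocentres, each with its alkyl group and one hydrogen, their configurations given in the drawing. Counted from the separated molecules; in this class two molecules meet at the saddle point; all at B3LYP-D3(BJ)/def2-SVP, geometries and harmonic frequencies too, as ideal gases at 298.15 K and 1 atm each. A Gibbs free energy of activation adds to the electronic barrier the changes in zero-point energy, thermal enthalpy and, times minus the temperature, entropy. This reaction's barrier: 5.3 kcal/mol in electronic energy, 18.0 kcal/mol in free energy; the correction is +12.7 kcal/mol. By itself the entropy term is +12.8 kcal/mol: two molecules that moved freely are one unit at the saddle point, and that motion is now vibration. 1,460 reactions counted for the class: a median correction of +13.2 kcal/mol, four in five between +11.6 kcal/mol and +14.5 kcal/mol; here it lies inside that range. For a further reaction of the class: its electronic barrier plus 13.2 kcal/mol, margin 1.6 kcal/mol: enough in at least four of five counted reactions. 5.3 kcal/mol plus 13.2 kcal/mol makes 18.5 kcal/mol; computed: 18.0 kcal/mol; the gap, 0.5 kcal/mol, lies inside the margin.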